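Let us begin with what the forecaster could see: the structures, the bonds that change, the level and the medium. It could see no number of the calculation. On the board we have `c1(/C=C/[C@H]2N(C(=O)[C@H]2[N:9](CCC[CH2:1][Br:6])CCNc2c3ccc(cc3ncc2)Cl)c2ccc(C)cc2)ccccc1>>[N+:9]1(CCC[CH2:1]1)(CCNc1c2ccc(Cl)cc2ncc1)[C@@H]1C(=O)N(c2ccc(cc2)C)[C@@H]1/C=C/c1ccccc1.[Br-:6]`. The drawing shows a displacement of bromide by an amine of the same chain, which closes a ring. N9 bears a chain of four carbons, with Br6 on its terminal carbon C1. N9-C1 forms and C1-Br6 breaks. The product holds a new five-membered ring, and it is a cation beside a bromide anion, while the reactant is neutral.

The forecaster reasoned that in the gas phase nothing but the molecule itself could stabilise this charge separation. That should make the step hard. The four-carbon tether should hold the nucleophile near C1, and bromide should be a good leaving group with a fairly weak bond to C1. The forecaster thought that the departing bromide might gain help from the amine hydrogen on the aminoethyl arm, from the quinoline ring and from the forming ammonium centre. N9 should be a somewhat weak nucleophile because the nearby carbonyl group would withdraw electron density. The ring closure should also bend the nitrogen, carbon and bromine arrangement away from linear. The forecaster judged the barrier from the balance of these features. It reasoned that charge would have to develop substantially at the saddle point, so C1-Br6 should be strongly stretched. N9-C1 should be fairly advanced there and should remain clearly longer than a normal ammonium bond.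

The source of the geometries and energies is a neural network potential, OrbMol v2. The zero is the path's first minimum, with gas-phase electronic energy. How high is the climb? The ring closure carries a 27.6 kcal/mol barrier, and the blind guess of 23.0 kcal/mol for the barrier came out 4.6 kcal/mol too low. The energy balance of the step is a reaction energy of 2.7 kcal/mol between the path's two minima, where the products lie together as an ion pair. The path began from one initial conformer.

How far have the two bonds changed at the transition state? GFN2-xTB supplied the Wiberg bond orders. The two bonds show an N9-C1 bond order of 0.36 in the transition state and a C1-Br6 bond order of 0.51.

Now the lengths. The reactant has a C1-Br6 distance of 1.95 Å in the path's first minimum. Next comes a C1-Br6 distance of 2.56 Å at the saddle, and the guess of 2.60 Å for C1-Br6 ended up 0.04 Å too long. For the bond that closes the ring, we write down an N9-C1 distance of 1.55 Å at the product end. Then we look at the transition state, with N9-C1 of length 1.98 Å at the transition state, and the guess of 2.05 Å for N9-C1 came out 0.07 Å too long. The potential mimics ωB97M-V/def2-TZVPD. The uphill reaction energy belongs to the gas phase. A polar solvent stabilises the ammonium and bromide ions, and there such a ring closure runs downhill.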